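On seeing the structures, the forecaster thought of a hydrogen shift tied to a ring closure. The open reactant `C/[C:6](O)=[C:1](/N)[CH:8]=O` carries a double bond between C6 and C1. C6 bears a methyl and a hydroxyl group, C1 bears an amino group, and C1 is also joined to the aldehyde carbon C8, which holds H8. In the product `C[C@:6]1(O)[C:8](=O)[C@H:1]1N` the three carbons C6, C1 and C8 make up a three-membered ring. C8 remains a carbonyl carbon, now flanked by two ring carbons, and the former H8 stands on C1. Reading the two drawings against each other, C6-C8 forms, C1-H8 forms, and C8-H8 breaks, while C6-C1 drops to a single bond.

The forecaster reasoned that moving a hydrogen between neighbouring carbons is costly in itself, because the hydrogen would have to pass through a bridging position with only partial bonding to either carbon. It reasoned that the closing of a small ring containing a carbonyl would add to this cost. The forecaster argued that the amino and hydroxyl groups stabilise the conjugated open form and would give little back in the saturated ring. The reaction was therefore expected to be strongly endothermic, and the transition state was expected to look like the product. The forecaster thought that C1 could take up the hydrogen in a proton-like way and that the carbonyl oxygen could absorb charge, which it reasoned would keep the barrier from being higher still. From this the forecaster concluded that the barrier should be high, that the transition state should be late, that C6 and C8 should already be close at that point, and that the bond from C8 to H8 should be clearly stretched.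

The optimised saddle point is a ring of four reacting atoms, C6, C1, C8 and H8. The ring-closing contact is the natural place to begin. At the product end the new carbon-carbon bond appears as C6-C8 measuring 1.48 Å at the product end of the path, and the saddle point has C6-C8 measuring 1.56 Å at the transition state. For this distance, the forecast of 2.00 Å for C6-C8 was 0.44 Å too long. The migrating hydrogen comes next. The bond that gives it up starts as C8-H8 measuring 1.12 Å at the reactant end of the path, and the saddle-point geometry shows C8-H8 measuring 1.24 Å at the transition state. The forecast of 1.35 Å for C8-H8 was 0.11 Å too long, which counts as a hit. On the receiving side the structure has C1-H8 measuring 1.63 Å.

How far each bond has come is a matter of bond orders; by bond order is meant the Wiberg bond order in the IAO basis, by charge the IAO charge. For the ring closure, C6-C8 stands at 88% of its change in bond order at the transition state. For the two bonds to hydrogen, C8-H8 stands at 38% of its change in bond order, and C1-H8 stands at 25% of its change in bond order. In the sequence of events, along the path C6-C8 changes before C1-H8, and along the path C8-H8 and C1-H8 change together. Over the whole set, on average the three forming and breaking bonds stand at 50% of their change in bond order at the transition state. As to the place of the saddle point on the path, the blind forecast that the transition state would be late does not hold: the transition state is central.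

The energies remain, and a convention is needed for them: the level is B3LYP-D3(BJ)/def2-SVP in the gas phase and the energies are given in electronic energy, unless something else is named; a barrier is counted from the minimum at the reactant end of the path. Between the open form and the ring the calculation finds a reaction energy of 40.9 kcal/mol in electronic energy between the minima at the two ends of the path at B3LYP-D3(BJ)/def2-SVP in the gas phase. A check with another functional returns an 83.6 kcal/mol barrier in electronic energy above the minimum at the reactant end of the path at M06-2X/def2-TZVP//B3LYP-D3(BJ)/def2-SVP in the gas phase. The climb to the four-atom saddle point comes out as an 86.0 kcal/mol barrier in electronic energy above the minimum at the reactant end of the path at B3LYP-D3(BJ)/def2-SVP in the gas phase. Regarding that height, the blind forecast of 62.0 kcal/mol for the barrier in electronic energy above the minimum at the reactant end of the path at B3LYP-D3(BJ)/def2-SVP in the gas phase was 24.0 kcal/mol too low.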